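The forecaster in this case could see the two structures, the bonds that change, the level, the medium and what was being asked; it could see no number of the calculation. What it had in front of it was `COC(OC)[C:2](=[O:5])[N:7](C)[SiH:6](C)C>>COC(OC)/[C:2]([O:5][SiH:6](C)C)=[N:7]\C`. As drawn, from left to right, this step is a 1,3-shift of a silyl group from nitrogen to oxygen.

The drawing settles the connectivity. C2 carries the dimethoxymethyl group, is double-bonded to O5 and is single-bonded to N7. N7 carries a methyl group and Si6, and Si6 in turn bears two methyl groups and one hydrogen. On the product side Si6 is bonded to O5, and N7 keeps its methyl group. The bond Si6-O5 forms and the bond Si6-N7 breaks. In the same step C2-O5 drops to a single bond and N7-C2 rises to a double bond. How high is the step, how long are the two bonds to Si6 at the transition state, and where on the path does that transition state stand?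

The forecaster reasoned that silicon would expand its coordination readily, so the shift should pass through a cyclic arrangement with Si6 bonded to N7 and O5 at once. It pictured the two heteroatoms in apical-like positions around a loosely trigonal bipyramidal silicon. The forecaster thought that the barrier would reflect the cost of that ring and of loosening the silicon-nitrogen bond before the silicon-oxygen bond had formed. The forecaster judged that the carbonyl oxygen would attack silicon willingly. The methyl groups on silicon should be small enough to leave the ring unhindered. The forecaster expected a barrier beneath what a carbon migration would require. The forecaster reasoned that both bonds to Si6 would be stretched to comparable extents at the transition state. The forecaster assumed that reactant and product would be isomers of similar stability, and it concluded that the transition state would sit near the midpoint of the path, in a central position.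

The calculation now takes over. The level is ωB97M-V/def2-TZVP//B3LYP-D3(BJ)/def2-SVP in the gas phase and the energies are given in free energy (harmonic, 1 atm), unless something else is named; a barrier is counted from the reactant at its lowest located minimum. The climb comes out as a 15.4 kcal/mol barrier in free energy (harmonic, 1 atm) above the reactant at its lowest located minimum at ωB97M-V/def2-TZVP//B3LYP-D3(BJ)/def2-SVP in the gas phase. The blind forecast of 24.0 kcal/mol for the barrier in free energy (harmonic, 1 atm) above the reactant at its lowest located minimum at ωB97M-V/def2-TZVP//B3LYP-D3(BJ)/def2-SVP in the gas phase was 8.6 kcal/mol too high. The step as a whole carries a reaction energy in free energy (harmonic, 1 atm) between the separate, relaxed molecules of the two sides at ωB97M-V/def2-TZVP//B3LYP-D3(BJ)/def2-SVP in the gas phase that comes to 2.1 kcal/mol. The path runs in one stage, and the transition state has a single imaginary frequency of 181i cm-1. In that mode, of the stretching of the two forming and breaking bonds in the imaginary mode, Si6-O5 makes up 58%.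

Take the bond that breaks. The optimised structures hold Si6-N7 at 1.81 Å at the reactant end of the path and Si6-N7 at 2.03 Å at the transition state. The forecast of 2.05 Å for Si6-N7 was 0.02 Å too long, which counts as a hit. Now the bond that forms. Along the path the calculation places Si6-O5 at 1.72 Å at the product end of the path and Si6-O5 at 1.98 Å at the transition state. The forecast of 2.05 Å for Si6-O5 was 0.07 Å too long, which counts as a hit.

Turn to the electrons. Bond orders are Wiberg bond orders in the IAO basis and charges are IAO charges, at B3LYP-D3(BJ)/def2-SVP. Si6 carries 1.05 e on Si6 at the reactant end of the path and 1.08 e on Si6 at the transition state. For N7 the computed values are -0.42 e on N7 at the reactant end of the path and -0.35 e on N7 at the transition state. O5 has -0.49 e on O5 at the reactant end of the path and -0.52 e on O5 at the transition state. The saddle point on this path has an Si6-O5 bond order of 0.42 and an Si6-N7 bond order of 0.46. Inside the carbon framework of the shift it has an N7-C2 bond order of 1.54 and a C2-O5 bond order of 1.32.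

How far have the bonds to silicon come? Si6-O5 has made 55% of its change in bond order, and Si6-N7 has made 42% of its change in bond order. On average the two forming and breaking bonds stand at 48% of their change in bond order. The blind forecast that the transition state would be central holds: the transition state is central.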